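Here is the drawing we have on the board, colleagues: `C[S@@:9](=[O:6])[C:7]1([CH3:2])CCCCCC1>>C[S:9][OH:6].C1CCC[C:7](=[CH2:2])CC1`. The forecaster thought at once that O6 would act as an internal base and would pluck H2 from C2. As drawn, from left to right, this step is a sulfoxide syn elimination.

Let us read the drawing slowly before we go on. S9 carries a methyl group and O6. S9 sits on C7, and C7 also carries the methyl carbon C2 and two ring carbons. The ring in the reactant has seven members. As drawn, H2-O6 forms, H2-C2 breaks, C7-S9 breaks, C2-C7 rises to a double bond, and O6-S9 drops to a single bond. The two products are `CSO` and `C=C1CCCCCC1`.

What would such a drawing say about the height of the climb? The forecaster reasoned that a fully substituted C7 would stabilise the new double bond and would weaken C7-S9. It argued that H2 on a methyl group would get no extra activation. The forecaster judged that the barrier would lie somewhat below that of a simple secondary sulfoxide.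

What would the transition state look like? The forecaster pictured C7-S9 stretched well past its normal length. The forecaster reasoned that O6 would be a strong internal base and that H2-O6 would already be substantially formed. Hydrogen transfer should run ahead of heavy-atom separation, the forecaster argued. The forecaster concluded that advanced hydrogen transfer and partway cleavage would make a central transition state.

Now we turn to the calculation, and the numbers enter here. For everything that comes next, the level is ωB97M-V/def2-TZVP//B3LYP-D3(BJ)/def2-SVP in the gas phase, the energies are given in electronic energy and a barrier is counted from the minimum at the reactant end of the path, unless something else is named. How high is the climb? The calculation gives a barrier of 34.3 kcal/mol at ωB97M-V/def2-TZVP//B3LYP-D3(BJ)/def2-SVP in the gas phase, in electronic energy, above the minimum at the reactant end of the path. The blind forecast of 27.0 kcal/mol for the barrier in electronic energy above the minimum at the reactant end of the path at ωB97M-V/def2-TZVP//B3LYP-D3(BJ)/def2-SVP in the gas phase proved 7.3 kcal/mol too low. The step as a whole comes with a reaction energy of 10.8 kcal/mol at ωB97M-V/def2-TZVP//B3LYP-D3(BJ)/def2-SVP in the gas phase, in electronic energy, between the minima at the two ends of the path.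

Where does the carbon-sulfur bond stand? The reactant has a C7-S9 distance of 1.92 Å at the reactant end of the path, and the optimised saddle has a C7-S9 distance of 2.56 Å at the transition state. The forecast of 2.35 Å for C7-S9 proved 0.21 Å too short.

Next we look at the hydrogen between C2 and O6. On the carbon side we read an H2-C2 distance of 1.10 Å at the reactant end of the path and then an H2-C2 distance of 1.31 Å at the transition state. On the oxygen side the computed structure has an H2-O6 distance of 1.30 Å, with an H2-O6 distance of 0.98 Å at the product end of the path waiting at the far end. The blind forecast of 1.32 Å for H2-O6 at the transition state proved 0.02 Å too long, which counts as a hit.

Lengths alone leave us short of a full view, and we want bond orders as well. Here, by bond order is meant the Wiberg bond order in the IAO basis, by charge the IAO charge, at B3LYP-D3(BJ)/def2-SVP. The transition state carries a bond order of 0.39 for H2-O6 at the transition state, a bond order of 0.50 for H2-C2 and a bond order of 0.33 for C7-S9. The carbon-carbon bond of the coming alkene stands at a bond order of 1.35 for C2-C7. The path has a single stage, and along the path H2-C2 and H2-O6 change together.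

How far has each bond come? H2-O6 has made 47% of its change in bond order at the transition state, and H2-C2 has made 49% of its change in bond order. At the transition state, H2-C2 and H2-O6 are about equally far along. C7-S9 has made 59% of its change in bond order at the transition state. By this measure, the forecaster's guess that hydrogen transfer would run ahead of heavy-atom separation does not hold. The three forming and breaking bonds have made 52% of their change in bond order on average, and we note a synchronicity of 0.93 at the transition state. The blind forecast that the transition state would be central holds: this is a central transition state.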